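The first thought starts from the two structures, `COc1ccc(/[CH:9]=[CH:6]\[O:4][CH2:3][C:1]#[CH:2])cc1>>COc1ccc([C@H:9]([CH:2]=[C:1]=[CH2:3])[CH:6]=[O:4])cc1`. The forecaster thought of six atoms arranged in a cyclic array: O4, C3, C1, C2, C9 and C6. As drawn, from left to right, this step is a propargyl Claisen-type [3,3]-sigmatropic rearrangement to an allene. In the same step C9-C2 forms and O4-C3 breaks. C6-O4 rises to a double bond and C3-C1 rises to a double bond. C9-C6 drops to a single bond and C1-C2 drops to a double bond. C9 bears the methoxy-substituted aryl ring, and C6 bears O4.

The forecaster pictured a transition state in which both of these bonds are partly present. Loss of conjugation at C9 should cost something. The forecaster reasoned that the aryl ring would stabilize partial radical or cationic character at C9, and that the methoxy group would help. The oxygen on C6 should make the breaking bond polarizable. The forecaster concluded that the aryl and alkoxy substituents would lower the barrier slightly. The new carbonyl bond should make the step clearly exothermic. The forecaster inferred a transition state roughly midway between the two ends of the path. Formation of C9-C2 should lag, so that bond should still be long at that point; O4-C3 should already be clearly stretched.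

Now the calculation. Energies are given in electronic energy at ωB97M-V/def2-TZVP//B3LYP-D3(BJ)/def2-SVP in the gas phase, unless something else is named, and a barrier is counted from the reactant at its lowest located minimum. The climb comes out as a barrier of 33.2 kcal/mol in electronic energy above the reactant at its lowest located minimum at ωB97M-V/def2-TZVP//B3LYP-D3(BJ)/def2-SVP in the gas phase. The blind forecast of 28.0 kcal/mol for the barrier in electronic energy above the reactant at its lowest located minimum at ωB97M-V/def2-TZVP//B3LYP-D3(BJ)/def2-SVP in the gas phase was 5.2 kcal/mol too low.

The geometry of the saddle point comes next, one bond at a time. The new bond ends at a C9-C2 distance of 1.52 Å at the product end of the path, and the saddle point has a C9-C2 distance of 2.38 Å at the transition state. The forecast of 2.25 Å for C9-C2 was 0.13 Å too short, which counts as a hit. The breaking bond starts at an O4-C3 distance of 1.42 Å at the reactant end of the path, and the saddle point has an O4-C3 distance of 1.93 Å at the transition state. The forecast of 1.95 Å for O4-C3 was 0.02 Å too long, which counts as a hit.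

Distances leave open how far each bond has travelled in electronic terms, and bond orders speak to that. By bond order is meant the Wiberg bond order in the IAO basis, by charge the IAO charge, at B3LYP-D3(BJ)/def2-SVP. The saddle point has a bond order of 0.24 for C9-C2 at the transition state and a bond order of 0.43 for O4-C3. Around the ring stand a bond order of 1.40 for C6-O4 and a bond order of 1.40 for C3-C1. Beside them come a bond order of 1.44 for C9-C6 and a bond order of 2.48 for C1-C2. Set against the two ends of the path, these values give the progress of each bond. C9-C2 has covered 25% of the way to its product bond order. O4-C3 has covered 55% of the way to its product bond order. At the transition state, O4-C3 is further along than C9-C2, with a synchronicity of 0.62 at the transition state. The two forming and breaking bonds have made 40% of their change in bond order on average at the transition state. The blind forecast that the transition state would be central does not hold: this is an early transition state.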